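What has to change in `C/[CH:5]=[CH:7]\[CH2:3][O:9]/[CH:1]=[CH:4]/C(=O)C(F)(F)F` for it to become `C[C@H:5]([CH:7]=[CH2:3])[C@H:4](C(=O)C(F)(F)F)[CH:1]=[O:9]`? One bond is made and one is broken. C4-C5 forms, joining the carbon next to the trifluoroacetyl group to the methyl-bearing alkene carbon. O9-C3 breaks, and the allyl fragment is released from the ether oxygen. Around these two events the drawn multiple bonds change places: C1-O9 rises to a double bond and becomes the aldehyde, C3-C7 rises to a double bond and becomes the vinyl group, while C4-C1 drops to a single bond and C7-C5 drops to a single bond.

What does the saddle point look like? In the optimised structure the reacting atoms form a ring of six atoms, in a boat shape, with the trifluoroacetyl carbonyl s-trans to the reacting C4-C1 double bond. That geometry, and those of the minima on both sides, were found at B3LYP-D3(BJ)/def2-SVP in the gas phase.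

How high is the climb, and counted from where? A convention comes before any energy: barriers are counted from the reactant at its lowest located minimum; unless something else is named they are given in electronic energy, in the gas phase, at B3LYP-D3(BJ)/def2-SVP. For the geometry's own level the calculation finds a barrier of 29.9 kcal/mol in electronic energy above the reactant at its lowest located minimum at B3LYP-D3(BJ)/def2-SVP in the gas phase. The other side of the step lies at a -5.2 kcal/mol reaction energy in electronic energy between the separate, relaxed molecules of the two sides at B3LYP-D3(BJ)/def2-SVP in the gas phase.

How does the number read at another level, with the structures kept as they are? Take the other basis set with the same functional to begin with. The single points return a barrier of 28.6 kcal/mol in electronic energy above the reactant at its lowest located minimum at B3LYP-D3(BJ)/6-31G(d)//B3LYP-D3(BJ)/def2-SVP in the gas phase. As for the shift, set against B3LYP-D3(BJ)/def2-SVP, B3LYP-D3(BJ)/6-31G(d)//B3LYP-D3(BJ)/def2-SVP lowers the barrier, counted from the reactant at its lowest located minimum, by 1.3 kcal/mol, both in electronic energy in the gas phase.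

What of the next level by name? It yields a barrier of 34.4 kcal/mol in electronic energy above the reactant at its lowest located minimum at PBE0-D3(BJ)/def2-SVP//B3LYP-D3(BJ)/def2-SVP in the gas phase. Here set against B3LYP-D3(BJ)/def2-SVP, PBE0-D3(BJ)/def2-SVP//B3LYP-D3(BJ)/def2-SVP raises the barrier, counted from the reactant at its lowest located minimum, by 4.5 kcal/mol, both in electronic energy in the gas phase.

Then the range-separated level comes in with a barrier of 35.4 kcal/mol in electronic energy above the reactant at its lowest located minimum at ωB97X-D/6-311+G(d,p)//B3LYP-D3(BJ)/def2-SVP in the gas phase, and set against B3LYP-D3(BJ)/def2-SVP, ωB97X-D/6-311+G(d,p)//B3LYP-D3(BJ)/def2-SVP raises the barrier, counted from the reactant at its lowest located minimum, by 5.5 kcal/mol, both in electronic energy in the gas phase.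

One level remains to be asked. Its answer for the climb is a barrier of 38.4 kcal/mol in electronic energy above the reactant at its lowest located minimum at M06-2X/def2-TZVP//B3LYP-D3(BJ)/def2-SVP in the gas phase. Against the starting point, set against B3LYP-D3(BJ)/def2-SVP, M06-2X/def2-TZVP//B3LYP-D3(BJ)/def2-SVP raises the barrier, counted from the reactant at its lowest located minimum, by 8.5 kcal/mol, both in electronic energy in the gas phase.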